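Student: Which bonds change when this acetyl group takes a new place on the ring, and what barrier goes with that step?

Tutor: Look at the structures as drawn, and at what sits on the reacting atoms: `C[C:4](=O)[C@@:2]1(C)[CH:9]=[CH:1][C:6](c2ccccc2F)=[CH:3]1>>C[C:4](=O)[C@@H:9]1[C:2](C)=[CH:3][C:6](c2ccccc2F)=[CH:1]1`. As drawn, from left to right, this step is a [1,5]-sigmatropic shift of an acyl group around a cyclopentadiene ring.

In the reactant the ring has five carbons, running C2, C9, C1, C6, C3 and back to C2. C2 is the one saturated ring carbon. It carries a methyl group and the acetyl group, whose carbonyl carbon C4 is bonded to it, and it bears no hydrogen. On one side of C2 stands C9, a ring carbon with one hydrogen, joined by a double bond to C1, which also has one hydrogen. On the other side of C2 stands C3, a ring carbon with one hydrogen, joined by a double bond to C6. C6 carries the fluorophenyl group, with its fluorine ortho to the bond to the ring.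

Now read across the arrow. The acetyl group leaves C2 for its neighbour C9: C4-C2 breaks and C4-C9 forms. C4 keeps its methyl group and its oxygen. In the same step the ring's double bonds change places: C9-C1 drops to a single bond, C6-C3 drops to a single bond, C2-C3 rises to a double bond and C1-C6 rises to a double bond.

The product has a new diene running C2, C3, C6, C1. C9 is its saturated ring carbon and bears the acetyl group and a hydrogen, and C2 bears the methyl group.

On geometries from B3LYP-D3(BJ)/def2-SVP throughout: electronic energies in the gas phase, with barriers from the reactant at its lowest located minimum. Between M06-2X/def2-TZVP and ωB97M-V/def2-TZVP this step's barrier moves by +1.8 kcal/mol: from 19.9 kcal/mol to 21.7 kcal/mol. Over 136 steps of the class, computed alike, that change has a median of +1.6 kcal/mol; its middle eight tenths run from +1.2 kcal/mol to +1.9 kcal/mol: this step lies inside that span. The barrier at M06-2X/def2-TZVP with the class's median added came within 0.4 kcal/mol of the barrier at ωB97M-V/def2-TZVP in eight of ten or more of these steps: allow for as much on a next step of the class. On this step itself 19.9 kcal/mol with the median added gives 21.5 kcal/mol, 0.2 kcal/mol from the 21.7 kcal/mol at ωB97M-V/def2-TZVP: within that allowance; with nothing added the two barriers lie 1.8 kcal/mol apart; this step is one of the 136 steps counted.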